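Look at the two molecules with me, with nothing but the drawings to go on. The forecaster thought at once of a dipole adding across a double bond in one event. It reasoned that the dipole would donate and that the alkene would accept, since two cyano groups sit on one of the alkene carbons. The forecaster judged the methylene carbon to be the place that should best receive electron density. It reasoned that the nitrogen with the formal negative charge should be a good donor site, so the contact of these two atoms was expected to be tight at the saddle point. The other contact was expected to join two carbons that carry substituents, and the forecaster thought it the weaker pairing, so that a stretched partial bond should result there. What about the height of the climb? The forecaster argued that a reactive dipole and a complementary alkene should react readily. It thought this orientation of the two molecules would be the less good pairing, so it guessed a value above what the best pairing would show. And the position of the saddle point? The forecaster reasoned that a reaction giving out much free energy should have its transition state on the reactant side.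

Now let us name things properly before any number comes in. Here partner A is `CC[C:9]#[N+:7][N-:2]C`, which bears N2, N7 and C9, and partner B is `[CH2:6]=[C:3](C#N)C#N`, which bears C3 and C6. The whole step, with labels, is `CC[C:9]#[N+:7][N-:2]C.N#C[C:3](C#N)=[CH2:6]>>CC[C:9]1=[N:7][N:2](C)[CH2:6][C:3]1(C#N)C#N`. You can read the changes straight off the drawing. C9-C3 forms and N2-C6 forms, so a ring closes. The drawn triple bond C9-N7 becomes a double bond in the product. C3-C6 drops to a single bond. The product `CC[C:9]1=[N:7][N:2](C)[CH2:6][C:3]1(C#N)C#N` holds a ring of five atoms, with both cyano groups on C3 and the methyl group on N2.

How close have the two molecules come at the saddle point? Start with the carbon-carbon contact, for which the optimised structure has a C9-C3 distance of 2.64 Å at the transition state. On this length, the forecast of 2.45 Å for C9-C3 was 0.19 Å too short. For scale, the finished bond shows a C9-C3 distance of 1.56 Å at the product end of the path. Then turn to the nitrogen end, where you find an N2-C6 distance of 2.06 Å at the transition state. The forecast of 2.10 Å for N2-C6 was 0.04 Å too long, which counts as a hit. That bond ends as an N2-C6 distance of 1.46 Å at the product end of the path.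

A distance tells you where the atoms are; how much bonding is there already? One convention is needed here: the bond orders are of Wiberg's kind, in the IAO basis and the charges are IAO charges, at B3LYP-D3(BJ)/def2-SVP. In these terms the bond order of N2-C6 at the transition state, 0.39, is larger than that of C9-C3, 0.12. Measured against the whole journey of each bond, C9-C3 stands at 10% of its change in bond order at the transition state, and N2-C6 stands at 30% of its change in bond order. Over the pair, the two forming bonds have made 20% of their change in bond order on average. As to where the saddle point lies along the way, the blind forecast that the transition state would be early holds: the saddle point is early.

You may also ask how the electrons have moved between the two molecules. The computed charges say that partner A has given up 0.30 e of charge at the transition state, and partner B has taken up 0.30 e of charge at the transition state.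

That leaves the energies, and they need a convention as well: what follows is free energy (low modes after Grimme, 1 M) at ωB97X-D/def2-TZVP on geometries from B3LYP-D3(BJ)/def2-SVP in the gas phase wherever nothing else is named, with each barrier counted from the complex of the two partners. What does the ring closure give back overall? The calculation finds a -49.5 kcal/mol reaction energy in free energy (low modes after Grimme, 1 M) between the minima at the two ends of the path at ωB97X-D/def2-TZVP//B3LYP-D3(BJ)/def2-SVP in the gas phase. And how high is the climb that stands in front of it? It comes out as a 3.5 kcal/mol barrier in free energy (low modes after Grimme, 1 M) above the complex of the two partners at ωB97X-D/def2-TZVP//B3LYP-D3(BJ)/def2-SVP in the gas phase. Set beside that number, the blind forecast of 13.0 kcal/mol for the barrier in free energy (low modes after Grimme, 1 M) above the complex of the two partners at ωB97X-D/def2-TZVP//B3LYP-D3(BJ)/def2-SVP in the gas phase was 9.5 kcal/mol too high.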